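The forecaster thought of a single event joining the two sides of the drawing. That drawing is `Clc1ccc[c:8]([C:3](=[O:1])[N-:4][Cl:2])c1>>Clc1ccc[c:8]([N:4]=[C:3]=[O:1])c1.[Cl-:2]`. The step drawn here, read from left to right, is a Hofmann rearrangement of an N-haloamide anion to an isocyanate and a halide ion. On the left, N4 carries the formal negative charge and is bonded to Cl2 and to C3, while C3 also bears the carbonyl oxygen O1 and the ring carbon C8. A second chlorine stands on the six-membered ring, meta to C8. On the right, N4 is bonded to C8, C3 stands between N4 and O1 in a cumulated chain, and Cl2 has left as chloride. Read from the drawing, C8-N4 forms, C8-C3 and N4-Cl2 break, and C3-N4 rises to a double bond.

The forecaster reasoned that the ring would be a good migrating group because C8 could bridge C3 and N4 through the pi system of the ring. The chlorine on the ring should withdraw electron density inductively from the ipso position. The forecaster judged that this would make the ring a slightly poorer migrating group than unsubstituted phenyl and would raise the barrier a little. It reasoned that the anionic nitrogen would push strongly and that the weak nitrogen-chlorine bond would break easily. The forecaster concluded that these two influences would keep the barrier in check. The forecaster pictured C8-C3 stretched as the ring left, with C8-N4 still long at the transition state. It reasoned that bond breaking and bond forming would advance evenly, with the ring bridging symmetrically. That balance should put the transition state in the middle of the path.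

For what follows, the level is ωB97M-V/def2-TZVP//B3LYP-D3(BJ)/ma-def2-SVP (with p functions on hydrogen) in a conductor-like polarizable continuum model of water and the energies are given in free energy (low modes after Grimme, 1 atm), unless something else is named; a barrier is counted from the minimum at the reactant end of the path; the geometries were optimised in that medium too. The climb from the anion comes out as a 20.9 kcal/mol barrier in free energy (low modes after Grimme, 1 atm) above the minimum at the reactant end of the path at ωB97M-V/def2-TZVP//B3LYP-D3(BJ)/ma-def2-SVP (with p functions on hydrogen) in a conductor-like polarizable continuum model of water. The blind forecast of 26.0 kcal/mol for the barrier in free energy (low modes after Grimme, 1 atm) above the minimum at the reactant end of the path at ωB97M-V/def2-TZVP//B3LYP-D3(BJ)/ma-def2-SVP (with p functions on hydrogen) in a conductor-like polarizable continuum model of water came out 5.1 kcal/mol too high. The whole step carries a -38.8 kcal/mol reaction energy in free energy (low modes after Grimme, 1 atm) between the minima at the two ends of the path at ωB97M-V/def2-TZVP//B3LYP-D3(BJ)/ma-def2-SVP (with p functions on hydrogen) in a conductor-like polarizable continuum model of water.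

Now the geometry of the migration. The bond from the carbonyl carbon to the ring begins as C8-C3 measuring 1.53 Å at the reactant end of the path. Its stretching in the calculation gives C8-C3 measuring 1.62 Å at the transition state, and the forecast of 1.85 Å for C8-C3 came out 0.23 Å too long. The new bond to nitrogen appears as C8-N4 measuring 1.94 Å. The forecast of 1.95 Å for C8-N4 came out 0.01 Å too long, which counts as a hit. The finished isocyanate has C8-N4 measuring 1.39 Å at the product end of the path. The nitrogen-chlorine bond goes from N4-Cl2 measuring 1.79 Å at the reactant end of the path to N4-Cl2 measuring 2.42 Å at the transition state.

The electrons can be followed on two atoms. Here bond orders are Wiberg bond orders in the IAO basis and charges are IAO charges, at B3LYP-D3(BJ)/ma-def2-SVP (with p functions on hydrogen). The departing chlorine carries a charge of -0.10 e on Cl2 at the reactant end of the path and then a charge of -0.71 e on Cl2 at the transition state. The migrating carbon shows a charge of -0.03 e on C8 at the reactant end of the path and then a charge of 0.03 e on C8 at the transition state.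

How far has each bond come? N4-Cl2 has covered 66% of the way to its product bond order, while C8-N4 has covered 31% of the way to its product bond order. C8-C3 has covered 30% of the way to its product bond order. The bond order of C8-C3 at the transition state, 0.67, is larger than that of N4-Cl2, 0.32. The bonds along the chain at C3 carry C3-N4 with a bond order of 1.65 at the transition state and O1-C3 with a bond order of 1.58. At the transition state, N4-Cl2 is further along than C8-N4. Although C8-C3 and C8-N4 keep pace, the step as a whole is less even than forecast, and the bridge less symmetrical, with C8 still closer to C3 than to N4. On average the three forming and breaking bonds stand at 42% of their change in bond order at the transition state, and the three bonds show a synchronicity of 0.72 at the transition state. As to where the step stands along its path, the blind forecast that the transition state would be central holds: the saddle point is central.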